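Let us put the step on the board: `CC[n:3]1[n:7][c:4](-c2ccc(OC)cc2)[o:1][c:5]1=O>>CC[N-:3][N+:7]#[C:4]c1ccc(OC)cc1.O=[C:5]=[O:1]`. The forecaster reasoned that the two breaking ring bonds would not go in lockstep. As drawn, from left to right, this step is a loss of carbon dioxide from a 1,3,4-oxadiazol-2(3H)-one to a nitrile imine.

Reading the board, the five ring atoms are O1, C4, N7, N3 and C5. C4 carries the para-methoxyphenyl group, N3 carries the ethyl group, and C5 carries the carbonyl oxygen. C4-O1 and N3-C5 are the two bonds that break.

The forecaster argued that N3-C5 would be stiffer because the nitrogen lone pair would donate into the carbonyl. It concluded that this bond would lag at the transition state. The forecaster reasoned that C4-O1 would break more easily because electron density would flow from O1 toward the forming carbon dioxide. It also reasoned that the para-methoxyphenyl group should stabilize the cationic character developing at C4 and N7. The forecaster expected C4-O1 to be more stretched than N3-C5 at the transition state.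

For the energy, the forecaster reasoned that ring stabilization would be lost and that a high-energy dipole would appear. It concluded that the free-energy barrier should pay for that loss. The forecaster reasoned that the gain in entropy would roughly balance the enthalpic cost. It concluded that the transition state should sit midway along the path, neither early nor late.

We turn to the calculation. The setting, unless another is named: free energy (low modes after Grimme, 1 M), ωB97X-D/def2-TZVP//B3LYP-D3(BJ)/def2-SVP, the gas phase, with a barrier measured from the reactant at its lowest located minimum. Between the two sides the calculation places a reaction energy of 35.3 kcal/mol at ωB97X-D/def2-TZVP//B3LYP-D3(BJ)/def2-SVP in the gas phase, in free energy (low modes after Grimme, 1 M), between the separate, relaxed molecules of the two sides. At this level, the step is further uphill than the forecaster's guess of a rough balance between entropy and enthalpy implied. For the climb itself, we read a barrier of 53.5 kcal/mol at ωB97X-D/def2-TZVP//B3LYP-D3(BJ)/def2-SVP in the gas phase, in free energy (low modes after Grimme, 1 M), above the reactant at its lowest located minimum. The blind forecast of 36.0 kcal/mol for the barrier in free energy (low modes after Grimme, 1 M) above the reactant at its lowest located minimum at ωB97X-D/def2-TZVP//B3LYP-D3(BJ)/def2-SVP in the gas phase came out 17.5 kcal/mol too low.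

With the energy on the board, we go to the geometry, taking the carbon-oxygen bond first. The optimised structures give a C4-O1 distance of 1.37 Å at the reactant end of the path and a C4-O1 distance of 2.53 Å at the transition state. The forecast of 2.05 Å for C4-O1 came out 0.48 Å too short.

Next we take the nitrogen-carbon bond of the ring. Along the computed path we find an N3-C5 distance of 1.37 Å at the reactant end of the path and an N3-C5 distance of 1.65 Å at the transition state. For this distance, the forecast of 1.75 Å for N3-C5 came out 0.10 Å too long, which counts as a hit.

We now want to see the electrons, atom by atom and bond by bond. By bond order is meant the Wiberg bond order in the IAO basis, by charge the IAO charge, at B3LYP-D3(BJ)/def2-SVP. The departing ring oxygen shows a charge of -0.31 e on O1 at the reactant end of the path and a charge of -0.54 e on O1 at the transition state. The carbon that leaves with it shows a charge of 0.53 e on C5 at the reactant end of the path and a charge of 0.57 e on C5 at the transition state. The aryl-bearing carbon of the nitrile imine has a charge of 0.30 e on C4 at the reactant end of the path and a charge of 0.20 e on C4 at the transition state. By these charges, the forecaster's guess that cationic character would develop at C4 does not hold. The ethyl-bearing nitrogen has a charge of -0.07 e on N3 at the reactant end of the path and a charge of -0.15 e on N3 at the transition state.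

Now the two breaking bonds. The saddle point has C4-O1 with a bond order of 0.09 and N3-C5 with a bond order of 0.63. Elsewhere in the ring we find C4-N7 with a bond order of 2.21, C5-O1 with a bond order of 1.59 and N7-N3 with a bond order of 1.24.

How far has each breaking bond come? C4-O1 stands at 92% of its change in bond order, and N3-C5 stands at 46% of its change in bond order. At the transition state, N3-C5 is less advanced than C4-O1. On average the two breaking bonds stand at 69% of their change in bond order at the transition state. As for where the saddle point stands on the path, the blind forecast that the transition state would be central does not hold: the transition state is late.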